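In `C/[N:9]=[C:7](\C)[O:5][C:3](=O)c1cccc(C#N)c1>>C[N:9]([C:7](C)=[O:5])[C:3](=O)c1cccc(C#N)c1`, the bond N9-C3 has to be made and the bond O5-C3 has to be broken. As drawn, from left to right, this step is a Mumm rearrangement. The reactant is an open-chain molecule built around the atoms N9, C7 and O5. N9 carries a methyl group and is joined to C7 by a double bond. C7 carries a second methyl group and a single bond to O5. As drawn, the two methyl groups stand on the same side of the C7-N9 double bond, and O5 stands on the side opposite the methyl group of N9. O5 is the bridge to the acyl part of the molecule: its second single bond goes to C3, the carbonyl carbon of a benzoyl unit. C3 also bears an unlabelled carbonyl oxygen and a benzene ring, and this six-membered ring has a cyano group meta to C3. In the reactant, N9 and C3 stand three bonds apart, along the chain through C7 and O5. The cyano group, the ring and the carbonyl group at C3 are drawn alike on both sides of the reaction. In the same step, C7-O5 rises to a double bond and C7-N9 drops to a single bond. The product is an imide: N9 now bears three single bonds, to its methyl group, to C7 and to C3, and O5 is the carbonyl oxygen of an acetyl group at C7. Barriers from the reactant at its lowest located minimum, in electronic energy, in the gas phase, on geometries optimised at B3LYP-D3(BJ)/def2-SVP. This step's barrier is 23.7 kcal/mol at M06-2X/def2-TZVP and 21.0 kcal/mol at ωB97M-V/def2-TZVP: it moves by -2.7 kcal/mol. The 110 steps of its class computed alike show -2.6 kcal/mol in the median for that change, eight of ten between -2.9 kcal/mol and -2.1 kcal/mol: this step lies inside that span. For a next step of this class computed alike: add the class's median to the barrier at M06-2X/def2-TZVP and allow for 0.5 kcal/mol: in eight of ten or more of these steps the sum lay that near the barrier at ωB97M-V/def2-TZVP. For this step too the sum came within the allowance: 21.1 kcal/mol, 0.1 kcal/mol from its barrier at ωB97M-V/def2-TZVP; taken as it is, the barrier at M06-2X/def2-TZVP misses that at ωB97M-V/def2-TZVP by 2.7 kcal/mol; this step is itself among the 110 steps counted.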